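`COc1ccccc1[C:6]1=[CH:1][C@H:8](C)[C:7](=[O:5])[CH2:9]1`

C7, the carbonyl carbon of a cyclic ketone, has C8 on one side, bearing a methyl group and one hydrogen, and the methylene carbon C9 on the other; C6, the ring neighbour of C9, bears an ortho-methoxyphenyl group. The step is drawn as `COc1ccccc1[C:6]1=[CH:1][C@H:8](C)[C:7](=[O:5])[CH2:9]1>>COc1ccccc1[C:6](/[CH:1]=[CH:8]/C)=[CH2:9].[C-:7]#[O+:5]`. The step drawn here, read from left to right, is a cheletropic loss of carbon monoxide from a cyclic ketone to a diene. The left side is one molecule, a five-membered ring of C6, C1, C8, C7 and C9, with a double bond between C1 and C6 and with O5 doubly bonded to C7. C8 is a stereocentre in this ketone. The right side is two molecules: an open-chain conjugated diene that bears the ortho-methoxyphenyl group on C6, and carbon monoxide, made up of C7 and O5. Two bonds break, C8-C7 and C9-C7, both at the carbonyl carbon, and no pair of atoms that is unbonded on the left is bonded on the right. C8-C1 rises to a double bond, with the methyl group on C8 and C6 on C1 drawn trans across it. C6-C9 rises to a double bond, which gives the diene a methylene end. C1-C6 drops to a single bond and links the two double bonds of the diene. C7-O5 is drawn as a triple bond in carbon monoxide, with a formal negative charge on C7 and a formal positive charge on O5. The geometries come from B3LYP-D3(BJ)/def2-SVP and stay the same at both levels; by reaction energy is meant the difference between the separate, relaxed molecules of the two sides; all energies are electronic energies in the gas phase. From M06-2X/def2-TZVP to ωB97M-V/def2-TZVP this step's reaction energy goes from 24.0 kcal/mol to 24.8 kcal/mol: a shift of +0.8 kcal/mol. Within the class, over 454 counted steps, the shift has its median at +1.8 kcal/mol; +1.0 kcal/mol to +2.6 kcal/mol holds eight of ten; this step, one of those counted, lies under that span. Given a further step of the class, its reaction energy at M06-2X/def2-TZVP plus 1.8 kcal/mol stands for the one at ωB97M-V/def2-TZVP, usually to within 0.8 kcal/mol (how far the span above reaches from its median); the margin is on the shift between the two levels alone, not on how accurate either level is. On this step: 24.0 kcal/mol plus 1.8 kcal/mol gives 25.8 kcal/mol, where ωB97M-V/def2-TZVP gives 24.8 kcal/mol; 1.0 kcal/mol apart, outside the margin.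

How often such an estimate holds was counted on some computed cases of the class; for further cases it may hold less often.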